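In `COC(=O)[CH:4]=[N+:3]=[N-:2]` the ester group sits directly on C4, the one carbon of the diazo unit, and C4 also carries a hydrogen. N3 stands beside C4, and N2 ends the chain as the terminal nitrogen. The partner `CC[C:9](C)=[CH2:1]` is an alkene with two unlike ends. C1 is a bare methylene end, while C9 carries a methyl and an ethyl group. The chain of C4, N3 and N2 can close onto these two carbons to give a product ring of five atoms, and two pairings are open. One joins C4 to C1 and N2 to C9, as drawn in `COC(=O)[CH:4]=[N+:3]=[N-:2].CC[C:9](C)=[CH2:1]>>CC[C@:9]1(C)[N:2]=[N:3][C@H:4](C(=O)OC)[CH2:1]1`. That leaves the ester-bearing carbon beside the methylene carbon. The other joins C4 to C9 and N2 to C1, as drawn in `COC(=O)[CH:4]=[N+:3]=[N-:2].CC[C:9](C)=[CH2:1]>>CC[C@:9]1(C)[C@H:4](C(=O)OC)[N:3]=[N:2][CH2:1]1`. That sets the ester-bearing carbon directly beside C9. In all cases C1-C9 drops to a single bond and C4-N3 drops to a single bond. Each pairing comes as two stereoisomers: paths 1 and 2 lead to `CC[C@@]1(C)C[C@@H](C(=O)OC)N=N1` and `CC[C@@]1(C)C[C@H](C(=O)OC)N=N1`, while paths 4 and 3 lead to `CC[C@@]1(C)CN=N[C@H]1C(=O)OC` and `CC[C@]1(C)CN=N[C@H]1C(=O)OC`.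

From the structures the forecaster reasoned that paths 1 and 2 would put the ester-bearing carbon on the open methylene end. It reasoned that those paths would keep the alkyl groups of C9 away from the ester. The forecaster expected that paths 3 and 4 would wedge the ester against the methyl and ethyl groups, and that both their barriers would lie above those of paths 1 and 2. The forecaster judged that ethyl would be the larger neighbour, and that a path with the ester cis to the methyl would have the lower barrier. It reasoned that path 2 would lie below path 1 and that path 4, where it mistakenly took the ester to be cis to the methyl rather than to the ethyl, would lie below path 3.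

What follows is electronic energy at ωB97M-V/def2-TZVP on geometries from B3LYP-D3(BJ)/def2-SVP in the gas phase wherever nothing else is named, with each barrier counted from the separated molecules. As to the four barriers, the blind forecast that the barriers would rise in the order path 2, path 1, path 4 and path 3 holds as far as the calculation tells them apart: in rising order of the barrier in electronic energy above the separated molecules at ωB97M-V/def2-TZVP//B3LYP-D3(BJ)/def2-SVP in the gas phase: path 1, 20.4 kcal/mol, and path 2, 20.4 kcal/mol, about the same; path 3, 21.7 kcal/mol, and path 4, 21.9 kcal/mol, about the same.

Next come the two forming bonds at each transition state. The bond orders are of Wiberg's kind, in the IAO basis, at B3LYP-D3(BJ)/def2-SVP. Path 1 shows lengths of 2.23 Å for C4-C1 and 2.21 Å for N2-C9 at the transition state of path 1. C4-C1 has covered 36% of the way to its product bond order, and N2-C9 has covered 33% of the way to its product bond order. At the transition state of path 1, C4-C1 and N2-C9 are about equally far along.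

Path 4, with the opposite pairing, has lengths of 2.27 Å for C4-C9 and 2.13 Å for N2-C1 at the transition state of path 4. C4-C9 has covered 36% of the way to its product bond order, and N2-C1 has covered 39% of the way to its product bond order. N2-C1 and C4-C9 are about equally far along at the transition state of path 4.

Path 2 joins the same atoms as path 1 and leads to the other configuration at C4. Its saddle point shows lengths of 2.23 Å for C4-C1 and 2.21 Å for N2-C9 at the transition state of path 2. C4-C1 has covered 36% of the way to its product bond order, and N2-C9 has covered 33% of the way to its product bond order. At the transition state of path 2, C4-C1 and N2-C9 are about equally far along.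

Path 3 reaches the stereoisomer of the path 4 product and has lengths of 2.27 Å for C4-C9 and 2.14 Å for N2-C1 at the transition state of path 3. C4-C9 has covered 36% of the way to its product bond order, and N2-C1 has covered 39% of the way to its product bond order. N2-C1 and C4-C9 are about equally far along at the transition state of path 3. Seen across the set, the transition state is early in all four paths.

The barriers can now be set against one another in pairs. The barrier in electronic energy above the separated molecules at ωB97M-V/def2-TZVP//B3LYP-D3(BJ)/def2-SVP in the gas phase of path 1 and that of path 2 lie 0.0 kcal/mol apart, which counts as about the same. Path 1 and path 2 lie too close to name a winner. Across the two pairings, the barrier in electronic energy above the separated molecules at ωB97M-V/def2-TZVP//B3LYP-D3(BJ)/def2-SVP in the gas phase of path 1 lies 1.5 kcal/mol below that of path 4. In the same way, the barrier in electronic energy above the separated molecules at ωB97M-V/def2-TZVP//B3LYP-D3(BJ)/def2-SVP in the gas phase of path 1 lies 1.3 kcal/mol below that of path 3. The spread over all the paths comes to a range of 1.5 kcal/mol between the lowest and the highest value of the barrier in electronic energy above the separated molecules at ωB97M-V/def2-TZVP//B3LYP-D3(BJ)/def2-SVP in the gas phase in the series.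

Now the products. Set side by side, the four come out in rising order of the reaction energy in electronic energy between the separate, relaxed molecules of the two sides at ωB97M-V/def2-TZVP//B3LYP-D3(BJ)/def2-SVP in the gas phase: path 1, -34.6 kcal/mol, and path 2, -34.6 kcal/mol, about the same; path 3, -30.5 kcal/mol, and path 4, -30.4 kcal/mol, about the same.

Does the reaction energy go along with the barrier here?

Among the four paths, in every pair that differs in both, the lower barrier in electronic energy above the separated molecules at ωB97M-V/def2-TZVP//B3LYP-D3(BJ)/def2-SVP in the gas phase goes with the lower reaction energy between the separate, relaxed molecules of the two sides.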